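What barrier does dichlorocarbene face as it adds across the triple bond of this aldehyde, and how far does that figure differ from one surrounding to another?

Start with the groups on the reacting atoms, as the reaction draws them: `[Cl:8][C:5][Cl:9].C[C:4]#[C:7]C=O>>C[C:4]1=[C:7](C=O)[C@@:5]1([Cl:8])[Cl:9]`. On the left stands the carbene `[Cl:8][C:5][Cl:9]`. C5 bears two chlorine atoms, Cl8 and Cl9, and has no other bond, so it is a neutral carbon with six valence electrons. The other partner, `C[C:4]#[C:7]C=O`, is a chain of four carbons. C4 and C7 are joined by a triple bond, and neither of them carries a hydrogen. C4 bears a methyl group. C7 bears the aldehyde group, whose carbon holds the carbonyl oxygen. The two ends of the triple bond are therefore different, with methyl on one end and the aldehyde on the other.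

Now look across the arrow at `C[C:4]1=[C:7](C=O)[C:5]1([Cl:8])[Cl:9]`. The methyl group is still on C4, the aldehyde group is still on C7, and both chlorine atoms are still on C5. Two bonds form at C5, to C4 and to C7, and the triple bond between C4 and C7 drops to a double bond. Count the neighbours of C5 in the product: Cl8, Cl9, C4 and C7, four in all, so this carbon now has a complete octet. The drawn ring has three atoms and one double bond: a cyclopropene. Nothing leaves, the product holds every atom of the two partners, and no atom is drawn with a formal charge on either side of the arrow. The height of the barrier for this addition is the next question, and that takes a calculation.

Each number in a solvent rests on single points at the gas-phase geometries, in electronic energy at B3LYP-D3(BJ)/def2-SVP, and is set against the gas phase; the barrier is counted from the complex of the two partners; up to 0.5 kcal/mol counts as about the same.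

For the addition of C5 to C4 and C7, the calculation gives a barrier of 2.6 kcal/mol in the gas phase.

C5 is the atom that both new bonds share in this step.

In the conductor-like model acetonitrile raises the barrier by 0.1 kcal/mol and toluene raises it by 0.1 kcal/mol: both count as about the same as in the gas phase.

In SMD acetonitrile lowers the barrier by 0.4 kcal/mol and toluene lowers it by 0.5 kcal/mol: both count as about the same as in the gas phase.

The two continuum models part most for toluene: SMD gives a barrier 0.6 kcal/mol lower than the conductor-like model.

Charges are IAO charges.

The labelled atoms are C5 of the carbene with its chlorine atoms Cl8 and Cl9, and C4 and C7 of the triple bond; at them C5-C4 forms, C5-C7 forms and C4-C7 drops to a double bond.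

The labelled atoms bear about as much charge, whatever its sign, at the transition state as at the reactant end of the path.

In every 100 steps computed alike whose labelled atoms bear about as much charge, signs aside, at the transition state, acetonitrile in the conductor-like model lowers the barrier in 51, raises it in 16 and leaves it about the same in 33: this step belongs to the 33 with about the same barrier; in SMD acetonitrile leaves this step's barrier about the same.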